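What barrier does the step `COc1ccc([C:5](=[O:1])[CH:7]=[C:3]=[O:8])cc1.C[C:9]#[CH:4]>>COc1ccc(-[c:5]2[o:1][c:9](C)[cH:4][c:3](=[O:8])[cH:7]2)cc1` have at each level of theory on one set of geometries, and how far does each level stand from the geometry's own?

Two bonds have to be made: O1-C9 joins the carbonyl oxygen on C5 to the alkyne carbon that bears the methyl group, and C3-C4 joins the ketene carbon to the terminal alkyne carbon. No bond is drawn as breaking. In the drawn product O1-C5 drops to a single bond, C5-C7 rises to a double bond, C7-C3 drops to a single bond, and the triple bond C9-C4 ends as a double bond. The drawn product has a six-membered ring of O1, C9, C4, C3, C7 and C5, with O8 on C3 and the methoxyphenyl group on C5. The step drawn here, read from left to right, is a [4+2] cycloaddition of an alpha-oxoketene with an alkyne to a 4H-pyran-4-one.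

The saddle point of this step and the minima on both sides were optimised at B3LYP-D3(BJ)/def2-SVP; every other level here is a single point on those geometries. What barrier does each level assign to that one saddle point? What reaction energy does each assign to the two sides? And by how much does each single point stand apart from the geometry's own level?

Energies are given in electronic energy at B3LYP-D3(BJ)/def2-SVP in the gas phase, unless something else is named, and a barrier is counted from the separated molecules. At the start stands a barrier in electronic energy above the separated molecules at B3LYP-D3(BJ)/def2-SVP in the gas phase that comes to 12.7 kcal/mol, the value of the geometry's own level. A change of basis set alone brings a barrier in electronic energy above the separated molecules at B3LYP-D3(BJ)/6-31G(d)//B3LYP-D3(BJ)/def2-SVP in the gas phase that comes to 10.9 kcal/mol. Another functional on the geometry's basis set yields a barrier in electronic energy above the separated molecules at PBE0-D3(BJ)/def2-SVP//B3LYP-D3(BJ)/def2-SVP in the gas phase that comes to 11.9 kcal/mol. That same functional with a second basis set yields a barrier in electronic energy above the separated molecules at PBE0-D3(BJ)/def2-TZVP//B3LYP-D3(BJ)/def2-SVP in the gas phase that comes to 14.6 kcal/mol. A third functional, again on the geometry's basis set, shows a barrier in electronic energy above the separated molecules at ωB97X-D/def2-SVP//B3LYP-D3(BJ)/def2-SVP in the gas phase that comes to 18.1 kcal/mol. The remaining single point differs from the geometry's level in both functional and basis set, and it comes out with a barrier in electronic energy above the separated molecules at M06-2X/6-311+G(d,p)//B3LYP-D3(BJ)/def2-SVP in the gas phase that comes to 20.1 kcal/mol.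

What lies between the two sides of the step? The geometry's own level has a reaction energy of -63.2 kcal/mol in electronic energy between the separate, relaxed molecules of the two sides at B3LYP-D3(BJ)/def2-SVP in the gas phase. The change of basis set alone brings a reaction energy of -64.6 kcal/mol in electronic energy between the separate, relaxed molecules of the two sides at B3LYP-D3(BJ)/6-31G(d)//B3LYP-D3(BJ)/def2-SVP in the gas phase. The second functional yields a reaction energy of -70.6 kcal/mol in electronic energy between the separate, relaxed molecules of the two sides at PBE0-D3(BJ)/def2-SVP//B3LYP-D3(BJ)/def2-SVP in the gas phase on the geometry's basis set. On its other basis set the calculation has a reaction energy of -64.8 kcal/mol in electronic energy between the separate, relaxed molecules of the two sides at PBE0-D3(BJ)/def2-TZVP//B3LYP-D3(BJ)/def2-SVP in the gas phase. The third functional shows a reaction energy of -64.5 kcal/mol in electronic energy between the separate, relaxed molecules of the two sides at ωB97X-D/def2-SVP//B3LYP-D3(BJ)/def2-SVP in the gas phase. The remaining single point comes out with a reaction energy of -56.7 kcal/mol in electronic energy between the separate, relaxed molecules of the two sides at M06-2X/6-311+G(d,p)//B3LYP-D3(BJ)/def2-SVP in the gas phase.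

How far, then, does each single point stand from the geometry's own barrier? For the change of basis set alone, in electronic energy in the gas phase, the change from B3LYP-D3(BJ)/def2-SVP to B3LYP-D3(BJ)/6-31G(d)//B3LYP-D3(BJ)/def2-SVP lowers the barrier, counted from the separated molecules, by 1.8 kcal/mol. For the second functional on the geometry's basis set, in electronic energy in the gas phase, the change from B3LYP-D3(BJ)/def2-SVP to PBE0-D3(BJ)/def2-SVP//B3LYP-D3(BJ)/def2-SVP moves the barrier, counted from the separated molecules, by 0.8 kcal/mol, which counts as about the same. With that functional on its other basis set, in electronic energy in the gas phase, the change from B3LYP-D3(BJ)/def2-SVP to PBE0-D3(BJ)/def2-TZVP//B3LYP-D3(BJ)/def2-SVP raises the barrier, counted from the separated molecules, by 1.9 kcal/mol. For the third functional, in electronic energy in the gas phase, the change from B3LYP-D3(BJ)/def2-SVP to ωB97X-D/def2-SVP//B3LYP-D3(BJ)/def2-SVP raises the barrier, counted from the separated molecules, by 5.4 kcal/mol. Finally, for the level that differs in both functional and basis set, in electronic energy in the gas phase, the change from B3LYP-D3(BJ)/def2-SVP to M06-2X/6-311+G(d,p)//B3LYP-D3(BJ)/def2-SVP raises the barrier, counted from the separated molecules, by 7.4 kcal/mol.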